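Which groups sit on the reacting atoms? The reaction as drawn is `COC(=O)C[C@H:6](C(C)C)[C:4](=O)[CH:3]=[N+:8]=[N-:5]>>COC(=O)C[C@H:6](C(C)C)[CH:3]=[C:4]=O.[N:8]#[N:5]`.

The step drawn here, read from left to right, is a Wolff rearrangement.

What stands on the left? One molecule, a diazo ketone, with C4 as its ketone carbon. On one side of C4 lies C3, which carries one hydrogen and the diazo group. In that group N8 bears the formal positive charge, and N5, the terminal nitrogen, bears the formal negative one. On the other side of C4 lies C6, a stereocentre that carries an isopropyl group and a methylene leading to a methyl ester.

What stands on the right? Two molecules: the ketene `COC(=O)C[C@@H](C=C=O)C(C)C` and dinitrogen `[N:8]#[N:5]`, the latter made up of N8 and N5 with no formal charge on either atom.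

Which bonds are new, and which are gone? C6-C3 forms, joining the stereocentre to the former diazo carbon. C6-C4 breaks, and C3-N8 breaks as well.

What becomes of the links that remain between the reacting atoms? C4-C3, drawn single on the left, rises to a double bond on the right. C4 is then the central carbon of the ketene, with a double bond on each side. N8-N5, drawn double on the left, is drawn triple on the right.

Both reaction energies are taken between the separate, relaxed molecules of the two sides, the reactant side's energy being taken off the product side's; a single level serves throughout, B3LYP-D3(BJ)/def2-SVP in the gas phase, for geometries and harmonic frequencies too; the class is one in which one molecule becomes two; each species counts as an ideal gas at 1 atm, 298.15 K. This step's reaction energy is -20.3 kcal/mol in electronic energy and -33.1 kcal/mol in free energy: a correction of -12.8 kcal/mol. The entropy term alone comes to -10.8 kcal/mol: two molecules move and turn freely where one did, and what was vibration is now free motion; zero-point energy and thermal enthalpy make up the other -2.0 kcal/mol of the correction.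

Class aside, over 8,144 computed steps in which one molecule becomes two, none larger than 24 non-hydrogen atoms, -15.1 kcal/mol is the median correction, and from -17.1 kcal/mol to -13.3 kcal/mol lie four in five; a step of an unknown class can go by this: take 15.1 kcal/mol off its electronic reaction energy, give or take 2.0 kcal/mol. The margin is too narrow for some kinds of splitting, though, which take off about 18 kcal/mol. Set apart as this class, 110 counted steps show a median correction of -12.7 kcal/mol, with -13.3 kcal/mol to -12.1 kcal/mol for four in five; the step told here stands inside that range. With the class known, take 12.7 kcal/mol off a further step's electronic reaction energy to get the one in free energy, with a margin of 0.6 kcal/mol, that range's farthest reach from its median; the margins told here describe the correction's spread, not the reaction energy's accuracy.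

This step by the coarser rule: -35.4 kcal/mol, against -33.1 kcal/mol from the calculation, a gap of 2.3 kcal/mol, outside that rule's margin of 2.0 kcal/mol. The class's rule yields -20.3 kcal/mol less 12.7 kcal/mol, that is -33.0 kcal/mol, and leaves 0.1 kcal/mol to the computed -33.1 kcal/mol: inside the class's margin of 0.6 kcal/mol; of the two the class's rule lands nearer. On the same geometries the more reliable ωB97M-V/def2-TZVP gives this step an electronic reaction energy of -31.8 kcal/mol.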